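Read from its structures, `c1ccc(O[C:4]([CH:7]=[C:6]=[O:2])=[O:5])cc1.C[C:10](C(F)F)=[O:9]>>C[C@:10]1(C(F)F)[O:5][C:4](Oc2ccccc2)=[CH:7][C:6](=[O:2])[O:9]1` places a phenoxy group on C4, the carbon next to the reacting oxygen O5, and places a methyl group and a difluoromethyl group on C10, the carbon that carries the reacting oxygen O9. The step drawn here, read from left to right, is a [4+2] cycloaddition of an alpha-oxoketene with a carbonyl compound to a 1,3-dioxin-4-one. The left side holds two molecules. One, `[O:2]=[C:6]=[CH:7][C:4](=[O:5])Oc1ccccc1`, is a phenyl ester whose carbonyl carbon C4 is singly bound to C7; C7 is doubly bound to the ketene carbon C6, which is doubly bound in turn to O2. The other, `C[C:10](=[O:9])C(F)F`, is a ketone with a double bond between C10 and O9. The right side holds one molecule, `C[C@@:10]1(C(F)F)[O:9][C:6](=[O:2])[CH:7]=[C:4](Oc2ccccc2)[O:5]1`, with a ring of six atoms: C10, O5, C4, C7, C6 and O9, in that order. Two bonds form. O5-C10 is the new bond from the ester's carbonyl oxygen to the ketone's carbon, and C6-O9 is the new bond from the ketene carbon to the ketone's oxygen. No drawn bond breaks outright. C10-O9 drops to a single bond, O5-C4 drops to a single bond and C7-C6 drops to a single bond; C4-C7 rises to a double bond. On the product side C10 bears four different groups and is a stereocentre, drawn with one configuration. The ketone has no stereocentre as drawn. A reaction energy here is the product side's energy less the reactant side's, taken between the separate, relaxed molecules of the two sides; throughout this class two molecules become one; a single level serves throughout, B3LYP-D3(BJ)/def2-SVP in the gas phase, for geometries and harmonic frequencies too. A correction of +4.3 kcal/mol leads from this step's reaction energy of -21.7 kcal/mol in electronic energy to -17.4 kcal/mol with zero-point energy. Zero-point energy is what vibrations hold even at absolute zero; two molecules end as one, so free motion has turned into further vibrations, and the product side holds more zero-point energy. Leaving the class aside and counting all 22,029 computed steps in which two molecules become one, none larger than 28 non-hydrogen atoms, the correction has a median of +4.5 kcal/mol, and four in five lie between +3.4 kcal/mol and +5.6 kcal/mol; a step of an unknown class can go by this: add 4.5 kcal/mol to its electronic reaction energy, give or take 1.1 kcal/mol. That count is mostly of cycloadditions, though, and a whole class of any kind can lie outside its margin. Among 473 counted steps of this class the median correction is +5.1 kcal/mol; +4.4 kcal/mol to +6.4 kcal/mol holds four in five; this step lies under that range. To estimate the reaction energy with zero-point energy of a further step of this class, add 5.1 kcal/mol to its electronic reaction energy and allow 1.3 kcal/mol, as far as that range reaches from the median; such a margin covers the correction alone and says nothing of how accurate either reaction energy is. Worked on this step, the rule by the count of molecules gives -17.2 kcal/mol; computed: -17.4 kcal/mol; 0.2 kcal/mol apart, inside the count's margin of 1.1 kcal/mol. With the class's median instead, -21.7 kcal/mol plus 5.1 kcal/mol makes -16.6 kcal/mol, 0.8 kcal/mol away from the computed -17.4 kcal/mol, inside the class's margin of 1.3 kcal/mol; on this step the rule by the count of molecules is the closer of the two; a step beyond the end of the class's range that lies nearer the median can still lie inside the class's margin, which is that range's longer side.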